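In `CC[C:1]#[N+:7][CH2-:2].COC(OC)[C:4]#[C:9]C>>CC[C:1]1=[N:7][CH2:2][C:4](C(OC)OC)=[C:9]1C`, can you see that C1-C9 and C2-C4 have to be made, and can you find a bond that has to be broken? The step drawn here, read from left to right, is a 1,3-dipolar cycloaddition of a nitrile ylide to an alkyne. Start on the left, where you have two molecules. In the nitrile ylide `CC[C:1]#[N+:7][CH2-:2]` the chain runs C1, N7, C2, with a triple bond between C1 and N7, the formal plus charge on N7 and the formal minus charge on C2. The alkyne `COC(OC)[C:4]#[C:9]C` has its triple bond between C4 and C9. On the right stands one molecule, `CC[C:1]1=[N:7][CH2:2][C:4](C(OC)OC)=[C:9]1C`. What happens to the atoms? C1-C9 forms and C2-C4 forms; these two new bonds join both ends of the chain to the alkyne carbons, so a five-membered ring closes. Does anything break? As drawn, no bond is lost outright, and no atom leaves. What is gone is one bond of each triple bond: C4-C9 is a double bond in the product, and C1 and N7 are joined by a double bond. Where do the formal charges go? The product carries none. Which end meets which? C2, the methylene end, bonds to C4, which bears the dimethoxymethyl group; C1, which bears the ethyl group, bonds to C9, which bears the methyl group. For both reaction energies the reactant side's energy is taken off the product side's: a difference between the separate, relaxed molecules of the two sides; throughout this class two molecules become one; the level is B3LYP-D3(BJ)/def2-SVP in the gas phase, for geometries and harmonic frequencies too; free energies are for ideal gases at 298.15 K, each species at 1 atm. A correction of +20.2 kcal/mol leads from this step's reaction energy of -96.4 kcal/mol in electronic energy to -76.2 kcal/mol in free energy. By itself the entropy term is +16.2 kcal/mol: of two molecules' translation and rotation only one molecule's is left in the product; the rest of the correction, +4.0 kcal/mol, is zero-point energy and thermal enthalpy. Over all 22,021 computed steps in which two molecules become one, whatever their class, none larger than 28 non-hydrogen atoms, the corrections have their median at +18.1 kcal/mol; +16.1 kcal/mol to +19.7 kcal/mol holds four in five; a step of an unknown class can go by this: add 18.1 kcal/mol to its electronic reaction energy, give or take 2.0 kcal/mol. The margin is too narrow for some kinds of joining, though, whose correction is only about 15 kcal/mol. For the 296 steps counted in this class alone the correction has a median of +19.5 kcal/mol and spans +18.7 kcal/mol to +20.5 kcal/mol in four cases of five; this step's own correction lies inside that range. The finer rule puts the reaction energy in free energy of a further step of the class at its electronic reaction energy plus 19.5 kcal/mol, margin 1.0 kcal/mol, as far as that range reaches from the median; what the margin covers is the correction's spread, not the error of a reaction energy. For this step the count of molecules alone leads to -78.3 kcal/mol, the calculation to -76.2 kcal/mol: a gap of 2.1 kcal/mol, outside the count's margin of 2.0 kcal/mol. The class's rule yields -96.4 kcal/mol plus 19.5 kcal/mol, that is -76.9 kcal/mol, and leaves 0.7 kcal/mol to the computed -76.2 kcal/mol: inside the class's margin of 1.0 kcal/mol; of the two the class's rule lands nearer.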